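A synthetic chemist reads the drawing before anything else, so here is what sits on the reacting atoms. In the diazo partner, `CC(=O)[CH:1]=[N+:2]=[N-:3]`, C1 carries one hydrogen and an acetyl group, and from C1 the chain runs on through N2 to the terminal N3. As drawn, N2 bears the formal plus charge and N3 the formal minus charge. In the alkene, `[CH2:7]=[CH:8]SCC`, C8 carries one hydrogen and the ethylthio group through its sulfur, while C7 is a plain methylene end with two hydrogens.

The whole change, with labels on the reacting atoms, is `CC(=O)[CH:1]=[N+:2]=[N-:3].CCS[CH:8]=[CH2:7]>>CCS[C@H:8]1[N:3]=[N:2][C@@H:1](C(C)=O)[CH2:7]1`.

As drawn, from left to right, this step is a 1,3-dipolar cycloaddition of a diazo compound to an alkene.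

The drawing tells us which connections have to be made. C1-C7 forms and N3-C8 forms, so the two ends of the diazo chain are tied to the two carbons of the alkene. C7-C8 drops to a single bond, and C1-N2 drops to a single bond as well. The product is a ring of five atoms with a nitrogen-nitrogen double bond in it. The acetyl group stays on C1, the ethylthio group stays on C8, and C7 is the ring methylene between those two carbons. Both C1 and C8 are drawn as stereocentres.

That is as far as the structures go, and the rest needs the calculation. The setting, unless another is named: electronic energy, B3LYP-D3(BJ)/def2-SVP, the gas phase, with a barrier measured from the complex of the two partners. By bond order is meant the Wiberg bond order in the IAO basis, by charge the IAO charge.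

Where does the transition state lie? The transition state comes at 38% of the stretch of the path in which the bonds change. The bonds to look at there are C1-C7 and N3-C8: the point at 38% of the stretch of the path in which the bonds change has an electronic energy at B3LYP-D3(BJ)/def2-SVP in the gas phase of 20.1 kcal/mol above the complex of the two partners, with 2.16 Å for C1-C7 (bond order 0.39), 2.27 Å for N3-C8 (0.32). In that optimised structure the reacting atoms form a ring of five atoms, and the carbonyl group on C1 is s-trans, with its oxygen on the side of its bond to C1 away from the double bond C1-N2.

How high is the climb? It comes out as a 20.1 kcal/mol barrier at B3LYP-D3(BJ)/def2-SVP in the gas phase, in electronic energy, above the complex of the two partners. Right beside it stands a 22.5 kcal/mol barrier at ωB97M-V/def2-TZVP//B3LYP-D3(BJ)/def2-SVP in the gas phase, in electronic energy, above the complex of the two partners.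

How much of the change in bond order has been made at the transition state? At the transition state the two forming bonds stand, on average, at 36% of their change in bond order; under 40% counts as early and over 60% as late, so it is early; the per cent of the stretch measures something else, the place on the way. The path runs in one stage.

Then back to C1-C7 and N3-C8, on the product side of the transition state: the point at 96% of the stretch of the path in which the bonds change has an electronic energy at B3LYP-D3(BJ)/def2-SVP in the gas phase of 13.4 kcal/mol below the complex of the two partners, with 1.57 Å for C1-C7 (bond order 0.95), 1.67 Å for N3-C8 (0.87). The point at 96% of that stretch is not the path's end: its energy stands 6.7 kcal/mol above the minimum at the product end of the path. The calculation gives the step a reaction energy of -20.1 kcal/mol at B3LYP-D3(BJ)/def2-SVP in the gas phase, in electronic energy, between the minima at the two ends of the path. B3LYP-D3(BJ)/def2-SVP puts this step's reaction energy too high: on the same geometries ωB97M-V/def2-TZVP gives -28.0 kcal/mol.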